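`CC(=O)[C:5]([CH:3]=[CH2:2])=[CH2:8].CC(=O)OC[CH:1]=[O:4]`

On the drawing, an acetyl group sits on C5, an inner carbon of the diene. C5 also carries the methylene end C8, while the other methylene end, C2, is joined through C3. In the aldehyde, C1 carries the oxygen O4 and an acetoxymethyl group.

The step as drawn is `CC(=O)[C:5]([CH:3]=[CH2:2])=[CH2:8].CC(=O)OC[CH:1]=[O:4]>>CC(=O)OC[C@@H:1]1[CH2:2][CH:3]=[C:5](C(C)=O)[CH2:8][O:4]1`.

The step drawn here, read from left to right, is a hetero-Diels-Alder reaction of a diene with a heterodienophile.

Reading across the arrow, C2-C1 and C8-O4 are the new bonds. C1-O4, C2-C3 and C5-C8 each drop to a single bond, and C3-C5 rises to a double bond. The product is a six-membered ring containing O4, with the acetyl group on C5 and the acetoxymethyl group on C1.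

The saddle point and the minima on both sides were optimised at B3LYP-D3(BJ)/def2-SVP. At the saddle point the reacting atoms form a ring of six atoms, in the endo arrangement. Every other level here is a single point on those structures. For a chemist planning this step, how high is the barrier at each level, and how far apart do the numbers stand?

To begin with, what follows is electronic energy at B3LYP-D3(BJ)/def2-SVP in the gas phase, with each barrier counted from the separated molecules, wherever nothing else is named. On that footing the calculation has a 12.2 kcal/mol barrier above the separated molecules, in electronic energy at B3LYP-D3(BJ)/def2-SVP in the gas phase. The first single point gives a 15.6 kcal/mol barrier above the separated molecules, in electronic energy at M06-2X/6-31G(d)//B3LYP-D3(BJ)/def2-SVP in the gas phase. The second brings an 18.3 kcal/mol barrier above the separated molecules, in electronic energy at M06-2X/6-311+G(d,p)//B3LYP-D3(BJ)/def2-SVP in the gas phase. For the third, the figure is a 21.1 kcal/mol barrier above the separated molecules, in electronic energy at ωB97X-D/def2-TZVP//B3LYP-D3(BJ)/def2-SVP in the gas phase. The fourth comes out at a 19.7 kcal/mol barrier above the separated molecules, in electronic energy at ωB97M-V/def2-TZVP//B3LYP-D3(BJ)/def2-SVP in the gas phase.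

Now the whole step, from the two starting molecules to the ring. The starting figure is a reaction energy of -34.7 kcal/mol between the separate, relaxed molecules of the two sides, in electronic energy at B3LYP-D3(BJ)/def2-SVP in the gas phase. The first single point gives a reaction energy of -40.2 kcal/mol between the separate, relaxed molecules of the two sides, in electronic energy at M06-2X/6-31G(d)//B3LYP-D3(BJ)/def2-SVP in the gas phase. The second brings a reaction energy of -35.4 kcal/mol between the separate, relaxed molecules of the two sides, in electronic energy at M06-2X/6-311+G(d,p)//B3LYP-D3(BJ)/def2-SVP in the gas phase. For the third, the figure is a reaction energy of -32.9 kcal/mol between the separate, relaxed molecules of the two sides, in electronic energy at ωB97X-D/def2-TZVP//B3LYP-D3(BJ)/def2-SVP in the gas phase. The fourth comes out at a reaction energy of -33.4 kcal/mol between the separate, relaxed molecules of the two sides, in electronic energy at ωB97M-V/def2-TZVP//B3LYP-D3(BJ)/def2-SVP in the gas phase.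

What separates each single-point barrier from the barrier at the geometry's own level? Taking the levels in the same sequence, set against B3LYP-D3(BJ)/def2-SVP, M06-2X/6-31G(d)//B3LYP-D3(BJ)/def2-SVP raises the barrier, counted from the separated molecules, by 3.4 kcal/mol; both barriers are in electronic energy in the gas phase. Next, set against B3LYP-D3(BJ)/def2-SVP, M06-2X/6-311+G(d,p)//B3LYP-D3(BJ)/def2-SVP raises the barrier, counted from the separated molecules, by 6.1 kcal/mol; both barriers are in electronic energy in the gas phase. With the third single point, set against B3LYP-D3(BJ)/def2-SVP, ωB97X-D/def2-TZVP//B3LYP-D3(BJ)/def2-SVP raises the barrier, counted from the separated molecules, by 8.9 kcal/mol; both barriers are in electronic energy in the gas phase. And for the fourth, set against B3LYP-D3(BJ)/def2-SVP, ωB97M-V/def2-TZVP//B3LYP-D3(BJ)/def2-SVP raises the barrier, counted from the separated molecules, by 7.5 kcal/mol; both barriers are in electronic energy in the gas phase.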